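The groups on the reacting atoms can be read from the reaction as drawn: `CC[C:1](=O)[O:7]/[CH:9]=[N:5]/c1cc(F)cc(F)c1>>CC[C:1](=O)[N:5](c1cc(F)cc(F)c1)[CH:9]=[O:7]`. As drawn, from left to right, this step is a Mumm rearrangement.

The reactant is one molecule, and the change is confined to four atoms: C1, O7, C9 and N5. C1 is a carbonyl carbon. It bears its own doubly bonded oxygen and an ethyl group, which together make up a propanoyl group, and its remaining bond runs to O7. O7 links C1 to C9, a carbon that carries one hydrogen and is doubly bonded to N5. N5 bears a phenyl ring with a fluorine atom at each meta position, while the two ortho positions of that ring carry hydrogen. In the reactant, C1 and N5 stand at the two ends of an unbranched chain and are separated by two atoms, O7 and C9. Reactant and product are isomers.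

At C1, the O7-C1 bond breaks and the N5-C1 bond forms. At C9, C9-O7 rises to a double bond and C9-N5 drops to a single bond. The product has a new formyl group on nitrogen, in which O7 is the carbonyl oxygen of C9. N5 now bears three carbon substituents: the propanoyl carbon C1, the formyl carbon C9 and the fluorinated ring.

Both barriers start from the reactant at its lowest located minimum; B3LYP-D3(BJ)/def2-SVP, gas phase, is the level of geometries, harmonic frequencies and energies alike; in this class one molecule passes through the saddle point. Vibrations keep half a quantum each even at absolute zero: the zero-point energy; its change on the way to the saddle point goes into the barrier. The correction of -0.9 kcal/mol carries this step's electronic barrier, 21.1 kcal/mol, to the barrier with zero-point energy, 20.2 kcal/mol. Among 155 steps of this class the correction runs from -1.1 kcal/mol to -0.6 kcal/mol in four cases of five, with -0.8 kcal/mol as its median; the step told here lies inside that range. Take 0.8 kcal/mol off a further step's electronic barrier to estimate its barrier with zero-point energy; of the class's counted steps at least four in five lay within the margin, 0.3 kcal/mol. Checked on this step itself: 20.3 kcal/mol from the rule, 20.2 kcal/mol from the calculation, a distance of 0.1 kcal/mol, inside the margin.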